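`C1C[C@H]([C@H]([CH2:6][C:5](=[O:1])[N:3]2[CH2:4]c3ncccc3NC([CH2:2]2)=O)N)c2c1cc(F)c(F)c2`

The part that moves is the bond C5-N3, the link between the acyl carbon C5 and the ring nitrogen N3 of this molecule: `C1C[C@H]([C@H]([CH2:6][C:5](=[O:1])[N:3]2[CH2:4]c3ncccc3NC([CH2:2]2)=O)N)c2c1cc(F)c(F)c2`. The step is a turn about the bond from carbon to nitrogen in a tertiary amide. N3 holds two ring arms, the methylene C2 beside the ring carbonyl and the methylene C4 on the pyridine, and it sits in a lactam ring fused to that pyridine. C5 holds O1 and the methylene C6, and beyond C6 stands a carbon that bears a free amine and an indane with two fluorines on its benzene ring. Both energies and geometries were computed with the neural network potential OrbMol v2. A blind forecast was set down first.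

Given the drawing, the type of step and a note on the start, and no number, the forecaster reasoned that turning C5-N3 must break the overlap between the nitrogen lone pair and the carbonyl. It judged that the ring carbonyl pulled electron density weakly through C2, leaving nitrogen donation into C5 slightly poorer than in a simple dialkyl amide, and that the gas phase offered no polar stabilisation of the ground state, both of which kept the barrier moderate. It saw the bulky amino-indane branch beyond C6 crowding the planar form and trimming the barrier a little further, while a hydrogen bond from the free amine to O1 or the lactam, partly lost at the saddle, added a little back. Weighing these together, it settled on a moderate barrier. The two rotamers differed only in which ring arm faced O1 and which faced C6, and with both arms being methylenes tied into the ring, it looked for a small energy difference, with a slight rise from a somewhat unfavourable dipole arrangement of the two carbonyls. At the saddle, it reasoned, the lost resonance would lengthen the axis.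

Gas-phase electronic energy is meant, counted from the first minimum. The calculation yields a saddle point 19.4 kcal/mol above the start and a return barrier of 16.6 kcal/mol. A single starting conformer stands behind the barrier. The step ends 2.8 kcal/mol above its start. Set against the forecast, the energies read as follows: for the barrier the forecast was 16.0 kcal/mol, 3.4 kcal/mol too low, and the guess of 0.5 kcal/mol for end minus start proved 2.3 kcal/mol too low.

The path comes next, and the atoms to follow are the arms on N3. In the first minimum C2 stands on the side of O1, and in the second minimum C4 does. The torsion O1-C5-N3-C2 is about -5° in the first minimum, 74° at the saddle and about 165° in the second minimum. The dihedral angle O1-C5-N3-C4 reads -60° at the transition state, against about -170° in the first minimum and about 10° in the second minimum. At the saddle point both groups on N3 lean toward O1, one on each face of the carbonyl plane.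

What happens along the axis? C5-N3 runs from 1.38 Å through 1.44 Å at the transition state to 1.38 Å. The forecast of 1.44 Å for the axis at the transition state met the computed value. What of the atoms around the axis? In the first minimum the total of the bond angles around N3 is 358°, at the transition state about 345°, in the second minimum 356°. C5-O1 is 1.22 Å in the first minimum, 1.20 Å in the transition structure and 1.22 Å in the second minimum, and C5-C6 is 1.52 Å in the first minimum, 1.50 Å in the transition structure and 1.52 Å in the second minimum. OrbMol v2 stands in for ωB97M-V in def2-TZVPD. One limit of this answer remains. Only one of the two paths over the top was followed.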